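The step is drawn as `CC[C:8](CC)=[O+:4][O-:6].COCC[OH:7]>>CC[C:8](CC)([O:4][OH:6])[O:7]CCOC`. The step drawn here, read from left to right, is an addition of the O-H bond of a single water or alcohol molecule across a carbonyl oxide, computed in the gas phase.

The left-hand partner `CC[C:8](CC)=[O+:4][O-:6]` has C8 at its centre: C8 carries two ethyl groups and a double bond to O4. O4 bears the formal positive charge and a single bond to O6, and O6 bears the formal negative charge and no hydrogen. The other partner `COCC[OH:7]` has O7 at one end of a two-carbon chain, with a methoxy group at the other end of that chain and H7 on O7 itself. On the right of the arrow, in `CC[C:8](CC)([O:4][OH:6])[O:7]CCOC`, C8 holds four single bonds, to the two ethyl groups, to O4 and to O7, and the former H7 stands on O6. Two bonds form, C8-O7 and O6-H7, and one breaks, O7-H7; C8-O4 drops to a single bond. The hydrogen H7 therefore passes from O7 to O6, and the oxygen O7 ends up on C8, the carbon that held the double bond. C8 stays bonded to both ethyl groups, and O4 stays bonded to O6. What the drawings leave open is the course of these changes along the path and the height of the climb.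

For the numbers that follow, energies are given in electronic energy at B3LYP-D3(BJ)/def2-SVP in the gas phase and a barrier is counted from the complex of the two partners, unless something else is named. Bond orders are Wiberg bond orders in the IAO basis.

Three bonds are in view along the path, C8-O7, O6-H7 and O7-H7: once 3% of the stretch of the path in which the bonds change lies behind, the electronic energy at B3LYP-D3(BJ)/def2-SVP in the gas phase has come to 4.8 kcal/mol above the complex of the two partners; C8-O7 measures 2.34 Å (bond order 0.10), O6-H7 measures 1.69 Å (0.15), O7-H7 measures 1.01 Å (0.73). Where does the transition state lie on this stretch? The transition state lies at 34% of the stretch of the path in which the bonds change. How high is the climb to it? The climb comes out as a barrier that comes to 7.7 kcal/mol in electronic energy above the complex of the two partners at B3LYP-D3(BJ)/def2-SVP in the gas phase. Beside it stands a barrier that comes to 6.8 kcal/mol in electronic energy above the complex of the two partners at ωB97M-V/def2-TZVP//B3LYP-D3(BJ)/def2-SVP in the gas phase. How far have the three bonds come at that point? The three forming and breaking bonds have made 29% of their change in bond order at the transition state, on average: by that measure (under 40% early, over 60% late) it is early; where it lies on the way, in per cent of the stretch, is another measure. And do O6-H7 and O7-H7, the two bonds at H7, change together or one after the other? Along the path O6-H7 and O7-H7 change together. At the transition state, O6-H7 and O7-H7 are about equally far along. Along the path the bonds change in one stage.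

At which place in the stretch does each of the three bonds reach the midpoint of its change? O6-H7 is half changed at 40% of the stretch of the path in which the bonds change, O7-H7 is half changed at 40% of that stretch, and C8-O7 is half changed at 43% of that stretch. H7 and C8 are then the atoms to look at: once 50% of the stretch of the path in which the bonds change lies behind, the electronic energy at B3LYP-D3(BJ)/def2-SVP in the gas phase has come to 0.3 kcal/mol above the complex of the two partners; C8-O7 measures 1.93 Å (bond order 0.56), O6-H7 measures 1.03 Å (0.67), O7-H7 measures 1.50 Å (0.21).

The point at 50% of that stretch is not the path's end: its energy stands 27.2 kcal/mol above the minimum at the product end of the path. The calculation gives a reaction energy that comes to -26.9 kcal/mol in electronic energy between the minima at the two ends of the path at B3LYP-D3(BJ)/def2-SVP in the gas phase.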